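`N#Cc1cccc(/[C:1](=[CH:7]/[CH:3]=[CH2:5])[CH:9]=[CH2:8])c1>>N#Cc1cccc([C:1]2=[CH:9][CH2:8][CH2:5][CH:3]=[CH:7]2)c1`

`CCC/[C:1](=[CH:7]/[CH:3]=[CH2:5])[CH:9]=[CH2:8]>>CCC[C:1]1=[CH:9][CH2:8][CH2:5][CH:3]=[CH:7]1`

Each of the two reactions drawn here, read from left to right, is a 6 pi electrocyclic ring closure.

The single change between the two structures is the group on C1: the 3-cyanophenyl member carries a phenyl ring with a cyano group at its meta position, and the propyl member carries an unbranched chain of three carbons. Everything else in the two reactants is identical. Each reactant is an open-chain conjugated triene, six carbons in a row running from C5 through C3, C7, C1 and C9 to C8. C5 and C8 are the terminal methylene carbons. In each reaction one new bond forms, C5-C8, joining the two chain ends, so a six-membered ring closes. C5-C3 drops to a single bond, C7-C1 drops to a single bond and C9-C8 drops to a single bond. C3-C7 rises to a double bond and C1-C9 rises to a double bond. The changed group sits on C1, an inner atom of the chain that takes part in no new bond, while both of its chain bonds change order. C1 stands two bonds from C8 and three bonds from C5. The products are cyclohexadienes, with C5 and C8 as the ring's methylene carbons and the group still attached to C1, now a ring atom.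

Both members' barriers are counted from the reactant at its lowest located minimum; both media use one set of geometries, optimised in the gas phase; electronic energy and the level B3LYP-D3(BJ)/def2-SVP apply to every barrier here; two barriers that lie 1.0 kcal/mol or less apart count as too close to call.

The barriers in the gas phase are 26.6 kcal/mol for the 3-cyanophenyl member and 28.0 kcal/mol for the propyl member; between the two lies a gap of 1.4 kcal/mol, the 3-cyanophenyl member being the lower.

The 3-cyanophenyl member comes to a barrier of 26.6 kcal/mol in a conductor-like polarizable continuum model of toluene, the propyl member to one of 28.2 kcal/mol: the 3-cyanophenyl member has the lower barrier, by 1.6 kcal/mol.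

Set against the gas phase, the conductor-like model of toluene moves the 3-cyanophenyl member's barrier by 0.0 kcal/mol and the propyl member's by +0.2 kcal/mol; with its sign, as the propyl member's barrier less the 3-cyanophenyl member's, the gap reads +1.4 kcal/mol and then +1.6 kcal/mol: a move of 0.2 kcal/mol.

Across 108 counted pairs of 88 reactions in this class, by size, the median move is 0.1 kcal/mol for a barrier and 0.1 kcal/mol for a gap, and eight gaps of ten move by 0.3 kcal/mol or less; the order that is called in the gas phase, in 74 pairs, stands in the conductor-like model of toluene in 70, is turned round in none and is too close to call in 4; this pair is among those counted.

With a further pair of the class in view, the gap in the conductor-like model of toluene is usually found within 0.3 kcal/mol of the gap in the gas phase; a single barrier moves no further here than a gap: 0.1 kcal/mol in the median against 0.1 kcal/mol; what is counted is what the change of medium does to a pair's gap, not the error of the continuum model.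

Worked on this pair: a move of 0.2 kcal/mol, within the allowance of 0.3 kcal/mol; and the order stands: the lower barrier is the 3-cyanophenyl member's in the gas phase and in the conductor-like model of toluene.

How often such an estimate holds was counted on some computed cases of the class; for further cases it may hold less often.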